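`C[C:6](C)=[C:9]([C:3](=O)NO)[NH2:8]`

Two methyl groups sit on C6 and an amino group, N8, sits on C9 in the reaction as drawn, `C[C:6](C)=[C:9]([C:3](=O)NO)[NH2:8]>>C[C:6](C)([C:3](=O)NO)[C-:9]=[NH2+:8]`. C9 also carries C3, the carbon of a carbonyl group whose nitrogen bears a hydroxyl group. The reactant is an open-chain enamine with a hydroxamic acid group, and it has no formal charge. C6 and C9 share its carbon-carbon double bond.

What sort of step is this?

Sorted by what happens to the bonds, this step stands with steps that start from one molecule, from a public data set, recomputed at one level, in which likewise a carbon-carbon bond forms, a carbon-carbon bond breaks, a carbon-nitrogen single bond becomes a double bond and a carbon-carbon double bond becomes a single bond. The sorting looks at the changing bonds and at which of them share an atom, at nothing beyond in the molecule; the members hold up to 10 non-hydrogen atoms.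

Which bonds change in this molecule? C3 is the atom that changes its carbon partner. The C3-C9 bond breaks, and the C3-C6 bond forms. C9-C6 drops to a single bond, and C9-N8 rises to a double bond. At the saddle point C3, C6 and C9 form a three-membered ring, and N8 lies outside it.

What is new in the product? C6 now bears four carbon neighbours: its two methyl groups, C3 and C9. C9 now has two neighbours, C6 and N8, and carries a formal negative charge. N8, with its two hydrogens, carries a formal positive charge.

One level throughout, B3LYP-D3(BJ)/def2-SVP, geometries and harmonic frequencies included; 298.15 K, an ideal gas at 1 atm; in this class one molecule passes through the saddle point; each barrier is taken from the minimum at the reactant end of the path. A Gibbs free energy of activation adds to the electronic barrier the changes in zero-point energy, thermal enthalpy and, times minus the temperature, entropy. A correction of -0.8 kcal/mol leads from this step's barrier of 62.9 kcal/mol in electronic energy to 62.1 kcal/mol in free energy. 110 of this class's steps give a median correction of -1.6 kcal/mol; their middle four fifths span -2.5 kcal/mol to -0.8 kcal/mol; the step told here lies at the upper end of that range. For a further step of the class: its electronic barrier less 1.6 kcal/mol, margin 0.9 kcal/mol: enough in at least four of five counted steps. On this step the rule predicts 61.3 kcal/mol, the calculation finds 62.1 kcal/mol, 0.8 kcal/mol away, inside the margin.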